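A: The labels name the bonds in question: `[C@H]1(C(=C)CC[C@@]2([C@H](C(C)C)CC[CH:9]2)C1)OC(C)=O.O=C([CH:1]=[CH2:2])OC>>C(C)(C)[C@@H]1CC[C@@H:9]([CH2:2][CH:1]C(=O)OC)[C@@]21CCC(=C)[C@@H](OC(C)=O)C2`. C9-C2 forms. No bond is drawn as breaking. C2-C1 becomes a single bond.

B: What kind of step is that?

A: What happens here is an addition of a carbon radical to an alkene with an acceptor group.

B: Which groups sit on the reacting atoms?

A: C9 carries the unpaired electron and one hydrogen, and it is bonded to the spiro carbon of the substrate. That substrate joins a five-membered ring, which bears an isopropyl group, to a six-membered ring, which bears an acetoxy group and an exocyclic methylene. In the methyl acrylate, C1 bears the ester group and C2 is the unsubstituted methylene end. In the product, the unpaired electron sits on C1, beside the ester group.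

B: How close do C9 and C2 come at the transition state, and how much has the alkene bond stretched there?

A: The optimised structure shows a C9-C2 separation of 2.25 Å at the saddle and C2-C1 at 1.36 Å at the transition state.

B: And that alkene bond on either side of the transition state?

A: The two sides show C2-C1 at 1.32 Å at the start of the path and C2-C1 at 1.48 Å in the path's last minimum. The new bond stands with a C9-C2 distance of 1.53 Å at the product end of the path.

B: How high is the climb?

A: The neural network potential OrbMol v2 supplied both geometries and energies. Throughout, the zero is the complex of the two partners, in gas-phase electronic energy. The step faces a barrier of 10.6 kcal/mol. The start is one located arrangement of the partners, in one conformer, which need not be the lowest.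

B: And where does the energy of the product lie?

A: The calculation puts the step at a -21.2 kcal/mol reaction energy, between the two end minima. The potential imitates ωB97M-V in def2-TZVPD.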